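`Br/[CH:6]=[CH:7]/[CH:2]=[CH2:3].C1CC1[CH:9]=[O:4]`

What does one group on C9 do to the barrier of this ring closure, with a cyclopropyl group in one member and an isopropyl group in the other?

I start with the structures. The diene is `Br/[CH:6]=[CH:7]/[CH:2]=[CH2:3]`. The carbonyl partner is `C1CC1[CH:9]=[O:4]` in the cyclopropyl member and `CC(C)[CH:9]=[O:4]` in the isopropyl member. Nothing else differs. C3 is the methylene end of the diene, and C6 is the end that bears bromine. Two bonds form: C3-C9 and C6-O4. A ring of six atoms closes through O4, C6, C7, C2, C3 and C9. The cyclopropyl member ends at `Br[C@H:6]1[CH:7]=[CH:2][CH2:3][C@@H:9](C2CC2)[O:4]1` and the isopropyl member at `CC(C)[C@@H:9]1[CH2:3][CH:2]=[CH:7][C@H:6](Br)[O:4]1`. C2-C7 rises to a double bond. C3-C2, C7-C6 and C9-O4 each drop to a single bond.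

Now I place the change. The varied group sits directly on C9, an atom that gains a bond. Three questions are open. How high is the barrier in each member? Does C3-C9, the new bond at the carbon carrying the group, come further than C6-O4? Where does the step end?

I need energies now. Unless something else is named, an energy here is an electronic energy at ωB97M-V/def2-TZVP on geometries from B3LYP-D3(BJ)/def2-SVP in the gas phase, and a barrier is counted from the separated molecules. In the calculation, going from the cyclopropyl member to the isopropyl member lowers the barrier in electronic energy above the separated molecules at ωB97M-V/def2-TZVP//B3LYP-D3(BJ)/def2-SVP in the gas phase by 2.4 kcal/mol, from 28.2 kcal/mol to 25.8 kcal/mol.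

I turn to the transition states, one member at a time. In each, the reacting atoms form a ring of six atoms, and the shape is endo. For any word on how far a bond has come, the bond orders are of Wiberg's kind, in the IAO basis, at B3LYP-D3(BJ)/def2-SVP. I take the cyclopropyl member. Which of its two new bonds has come further? C3-C9 is further along than C6-O4 at the transition state of the cyclopropyl member. I ask the same of the isopropyl member. At the transition state of the isopropyl member, C3-C9 is further along than C6-O4.

Next I set the two new bonds side by side across the members, by length and by progress. The two members are about the same in the C3-C9 distance, the C6-O4 distance, the share of its change in bond order that C3-C9 has made and the share of its change in bond order that C6-O4 has made, all at the transition state. Where on the path does the saddle point sit? The transition state is central in both members.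

Now the end of the step. The reaction energy in electronic energy between the separate, relaxed molecules of the two sides at ωB97M-V/def2-TZVP//B3LYP-D3(BJ)/def2-SVP in the gas phase for the cyclopropyl member, -28.2 kcal/mol, is higher than that for the isopropyl member, -29.3 kcal/mol.

One comparison remains, the same pair of barriers from the method behind the geometries. The barrier in electronic energy above the separated molecules at B3LYP-D3(BJ)/def2-SVP in the gas phase for the cyclopropyl member, 24.3 kcal/mol, is higher than that for the isopropyl member, 21.4 kcal/mol.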